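Look at what sits on the reacting atoms in the drawing: `CC(=O)[N-:3][N+:2](C)=[CH2:4].Brc1ccc([C:9]#[CH:6])cc1>>CC(=O)[N:3]1[N:2](C)[CH2:4][CH:6]=[C:9]1c1ccc(Br)cc1`. As drawn, from left to right, this step is a 1,3-dipolar cycloaddition of an azomethine imine to an alkyne. In the azomethine imine, N3 carries an acetyl group and the formal negative charge. Its neighbour N2 carries a methyl group and the formal positive charge, and N2 is double-bonded to C4, a methylene end with hydrogens alone on it. That gives a chain of three atoms, N3, N2 and C4, with a substituent on each nitrogen and none on the carbon. The alkyne is terminal: C6 carries one hydrogen, and C9 carries a benzene ring with a bromine para to the triple bond. The alkyne supplies two carbons, C6 and C9, to join the two ends of that chain. Two bonds form: C4-C6 joins the methylene end to the hydrogen-bearing alkyne carbon, and N3-C9 joins the acetyl-bearing nitrogen to the aryl-bearing alkyne carbon. C4-N2 drops to a single bond. C6-C9 is drawn triple in the alkyne and double in the product. The product is a neutral five-membered ring of N3, N2, C4, C6 and C9, and it carries neither formal charge. The barriers told here are electronic energies, all at B3LYP-D3(BJ)/def2-SVP; every structure stays as optimised in the gas phase; a solvent model changes the energy alone; as its zero a barrier has the separated molecules. This step's barrier stands at 5.5 kcal/mol in the gas phase and at 7.4 kcal/mol in a conductor-like polarizable continuum model of acetonitrile, and the shift is +1.9 kcal/mol. Across the 187 steps counted in this class, the median shift of the barrier is +3.1 kcal/mol; eight of ten lie between +1.7 kcal/mol and +5.7 kcal/mol; this step is one of the counted; it lies within that span. Where a further step of this class comes in, add 3.1 kcal/mol to the value in the gas phase, and the result estimates that step's barrier in the conductor-like model of acetonitrile, plus or minus 2.6 kcal/mol, the span's greatest distance from the median; the margin tells how well the one medium's barrier can stand in for the other's, nothing on the continuum model's accuracy; the margin of this class is larger than half of its median shift (2.6 kcal/mol against 3.1 kcal/mol): in eight of ten counted steps the barrier shifts the same way, by +1.7 kcal/mol at one end and +5.7 kcal/mol at the other. Carried out on this step, the rule gives 5.5 kcal/mol plus 3.1 kcal/mol, that is 8.6 kcal/mol; the barrier computed in the conductor-like model of acetonitrile is 7.4 kcal/mol, a distance of 1.2 kcal/mol, inside the margin; with nothing added the gap would be 1.9 kcal/mol.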